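One bond to make and two to break: that is what `C[CH:6](C)[C:2](=O)[CH:9]=[N+:1]=[N-:8]>>C[CH:6](C)[CH:9]=[C:2]=O.[N:1]#[N:8]` asks for, as C6-C9 forms, and C6-C2 and C9-N1 break. The reactant is a diazoketone whose carbonyl carbon, C2, is joined on one side to C6 and on the other to C9. C6 bears one hydrogen and two methyl groups, which makes it the central carbon of an isopropyl group attached to C2. C9 bears one hydrogen and the diazo unit, in which N1 carries the formal positive charge and the terminal N8 the formal negative charge. The carbon skeleton is reorganised by a shift of the isopropyl group from C2 to the neighbouring C9, with loss of the nitrogen pair. The organic product is a ketene: C9 now bears the isopropyl group, C2-C9 rises to a double bond, and C2 is doubly bound to both C9 and oxygen. N1 and N8 leave as a molecule of dinitrogen, joined by a triple bond.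

This reaction's class has a card (the numbers of one class's reactions, counted together), which rests on 47 reactions of our own computing; each is, as drawn, a Wolff rearrangement; these reactions all start from a diazoketone whose carbonyl carbon is bound to a CH2 group or a saturated CH group. Energies are electronic energies at ωB97M-V/def2-TZVP//B3LYP-D3(BJ)/def2-SVP in the gas phase; a barrier counts from the minimum at the reactant end of the path. 33.9 kcal/mol is the card's median barrier, and 32.7 kcal/mol to 37.0 kcal/mol holds eight of ten of its barriers. As an estimate for a member left out, the median of the others has a mean absolute error of 1.4 kcal/mol; for 81% of the members it lies within two kcal/mol. Estimated from the other members alone, this reaction's barrier is 33.9 kcal/mol. Computed for this reaction itself, the barrier is 33.9 kcal/mol. Among the card's barriers this one lies inside the span that holds eight of ten. Estimate and calculation agree to the tenth, where the card's mean error is 1.4 kcal/mol. At the saddle point, the card has C6-C9 between 2.21 Å and 2.28 Å in eight of ten reactions and estimates 2.24 Å; calculated: 2.24 Å; the card has C6-C2 between 1.59 Å and 1.66 Å in eight of ten reactions and estimates 1.61 Å; calculated: 1.61 Å; the card has C9-N1 between 2.09 Å and 2.22 Å in eight of ten reactions and estimates 2.16 Å; calculated: 2.09 Å.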